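I begin with what the forecaster had. It saw the structures, the bonds that change, the level and the medium. It saw no number of the calculation. I put myself in the same seat and start from the drawing: `FC(F)[CH2:9][OH:8].COC(=O)C[N:3]=[C:5](C)C>>FC(F)[CH:9]=[O:8].COC(=O)C[NH:3][CH:5](C)C`.

The step drawn here, read from left to right, is an uncatalysed transfer of two hydrogens from an alcohol to an imine.

Partner A is `[OH:8][CH2:9]C(F)F`, which bears H8, H9, O8 and C9, and partner B is `COC(=O)C[N:3]=[C:5](C)C`, which bears N3 and C5.

I read the changes off the labels. H9-C9 and O8-H8 break. H9-C5 and H8-N3 form. C9-O8 rises to a double bond. C5-N3 drops to a single bond. So the alcohol ends as an aldehyde and the imine ends as an amine. Now the groups. C9 carries the difluoromethyl group. N3 carries a methylene that leads to the ester group. C5 carries two methyl groups.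

Now the forecaster's reasoning, in short. The forecaster reasoned that the imine would get no help from a metal or acid. The difluoromethyl group on C9 should make H9 a poorer hydride. The ester-bearing methylene on N3 should make C5 somewhat more electrophilic. The two methyl groups on C5 should push the other way. The forecaster judged the balance and settled on one figure for the barrier. The fluorines should destabilise the aldehyde. The imine should be a weak hydride acceptor. The forecaster concluded that the step would be uphill. The transition state should then lie toward the product side. The forecaster judged it late. H9 should stand past the middle between the two carbons. The forecaster expected H9-C5 somewhat short and H9-C9 somewhat long. The forecaster guessed a figure for each.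

That ends the forecast. I turn to the calculation and take one thing at a time. Is there a real saddle point? The structure has a single imaginary frequency of 632i cm-1.

Where does H9 stand? I look at the bond it leaves. The reactant side has H9-C9 at 1.11 Å at the reactant end of the path. The saddle point has H9-C9 at 1.24 Å at the transition state. The forecast of 1.40 Å for H9-C9 turned out 0.16 Å too long.

Now the bond H9 is heading for. The far end of the path has H9-C5 at 1.11 Å at the product end of the path. The saddle point has H9-C5 at 1.55 Å at the transition state. The forecast of 1.32 Å for H9-C5 turned out 0.23 Å too short.

The other hydrogen is next. On the oxygen side I find O8-H8 at 0.98 Å at the reactant end of the path. The saddle point has O8-H8 at 1.56 Å at the transition state. On the nitrogen side the saddle point has H8-N3 at 1.08 Å.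

Lengths are settled. How far has each bond come? The charges are IAO charges and the bond orders are of Wiberg's kind, in the IAO basis, at B3LYP-D3(BJ)/def2-SVP. H9-C5 stands at 31% of its change in bond order at the transition state, and H9-C9 stands at 34% of its change in bond order. O8-H8 stands at 77% of its change in bond order, and H8-N3 stands at 75% of its change in bond order. On average the four forming and breaking bonds stand at 54% of their change in bond order. The four bonds show a synchronicity of 0.73 at the transition state. On the position of the saddle point along the path, the blind forecast that the transition state would be late does not hold: the transition state is central.

What about the sequence? Along the path the bonds change in one stage. Within that stretch, along the path H9-C5 lags behind H8-N3, and along the path O8-H8 changes before H9-C9.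

I still have the two bonds between heavy atoms. The saddle point gives a bond order of 1.30 for C9-O8 at the transition state and a bond order of 1.37 for C5-N3.

Does charge pass between the molecules? Partner B has given up 0.13 e of charge at the transition state, and partner A has taken up 0.13 e of charge at the transition state.

Now the energy. Here the level is ωB97M-V/def2-TZVP//B3LYP-D3(BJ)/def2-SVP in the gas phase, energies are told in electronic energy and a barrier is measured from the separated molecules, save where something else is named. Which partner pays for reaching the saddle point? The electronic distortion energy of partner A at B3LYP-D3(BJ)/def2-SVP in the gas phase, 86.2 kcal/mol, is larger than that of partner B, 12.0 kcal/mol. Against that stands an electronic interaction energy of -82.6 kcal/mol between the two distorted partners at the transition state at B3LYP-D3(BJ)/def2-SVP in the gas phase.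

What do the frontier orbitals offer? Partner A has the HOMO of partner A at -7.9 eV at B3LYP-D3(BJ)/def2-SVP. Partner B has the HOMO of partner B at -6.5 eV at B3LYP-D3(BJ)/def2-SVP. The gap from the HOMO of partner A to the LUMO of partner B at B3LYP-D3(BJ)/def2-SVP, 7.8 eV, is larger than the gap from the HOMO of partner B to the LUMO of partner A at B3LYP-D3(BJ)/def2-SVP, 7.4 eV.

One question is left: how high is the barrier?

Keeping the structures of the saddle point and of the minima on both sides as B3LYP-D3(BJ)/def2-SVP gave them, the barrier in electronic energy above the separated molecules in the gas phase is 15.5 kcal/mol at B3LYP-D3(BJ)/def2-SVP, 26.8 kcal/mol at B3LYP/6-31G(d), 23.1 kcal/mol at B3LYP-D3(BJ)/def2-TZVP, 25.3 kcal/mol at ωB97X-D/6-311+G(d,p) and 28.1 kcal/mol at ωB97M-V/def2-TZVP. The blind forecast of 40.0 kcal/mol for the barrier in electronic energy above the separated molecules at ωB97M-V/def2-TZVP//B3LYP-D3(BJ)/def2-SVP in the gas phase turned out 11.9 kcal/mol too high.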